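What sits on the reacting atoms? The drawing has to answer that first: `C/[CH:7]=[CH:1]/[CH:2]=[CH:8]/Cl.FC[CH:3]=[O:9]>>C[C@@H:7]1[CH:1]=[CH:2][C@H:8](Cl)[O:9][C@@H:3]1CF`. C8 carries a chlorine, and C7 at the other end of the chain carries a methyl group. C3 is the aldehyde carbon, with a fluoromethyl group next to it, and O9 is its oxygen. As drawn, from left to right, this step is a hetero-Diels-Alder reaction of a diene with a heterodienophile. Two bonds form, C7-C3 and C8-O9. C1-C2 rises to a double bond, while C7-C1, C2-C8 and C3-O9 each drop to a single bond.

What could be said before any calculation? The forecaster reasoned that the fluoromethyl group would make C3 more electrophilic and should lower the barrier relative to a plain aldehyde. It still expected a sluggish step from a neutral diene and an uncatalysed carbonyl partner. The forecaster reasoned that trading two pi bonds for two sigma bonds should release energy. It expected the strong new carbon-oxygen bond to help, but it thought the lost conjugation of the diene would leave less gain than in an all-carbon case, a mistaken reason, since the diene loses that conjugation in either case.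

A number means nothing until its terms are fixed, and here the level is ωB97M-V/def2-TZVP//B3LYP-D3(BJ)/def2-SVP in the gas phase, energies are told in electronic energy and a barrier is measured from the separated molecules, save where something else is named. How high is the saddle point, then? The calculation gives a barrier of 22.3 kcal/mol at ωB97M-V/def2-TZVP//B3LYP-D3(BJ)/def2-SVP in the gas phase, in electronic energy, above the separated molecules. The blind forecast of 28.0 kcal/mol for the barrier in electronic energy above the separated molecules at ωB97M-V/def2-TZVP//B3LYP-D3(BJ)/def2-SVP in the gas phase came out 5.7 kcal/mol too high.

Is bare electronic energy the right measure? Zero-point energy is the vibrational energy that a molecule keeps even in its lowest state. With that term comes a barrier of 25.0 kcal/mol at ωB97M-V/def2-TZVP//B3LYP-D3(BJ)/def2-SVP in the gas phase, in electronic energy with zero-point energy, above the separated molecules. Enthalpy is the next thing to check, and it brings a barrier of 23.7 kcal/mol at ωB97M-V/def2-TZVP//B3LYP-D3(BJ)/def2-SVP in the gas phase, in enthalpy, above the separated molecules. What of free energy? Here the step faces a barrier of 38.7 kcal/mol at ωB97M-V/def2-TZVP//B3LYP-D3(BJ)/def2-SVP in the gas phase, in free energy (harmonic, 1 atm), above the separated molecules. Does the treatment of low modes matter? That treatment brings a barrier of 38.9 kcal/mol at ωB97M-V/def2-TZVP//B3LYP-D3(BJ)/def2-SVP in the gas phase, in free energy (low modes after Grimme, 1 atm), above the separated molecules. The standard state needs asking about too, and its change gives a barrier of 36.8 kcal/mol at ωB97M-V/def2-TZVP//B3LYP-D3(BJ)/def2-SVP in the gas phase, in free energy (harmonic, 1 M), above the separated molecules. With both changes in place, the figure is a barrier of 37.0 kcal/mol at ωB97M-V/def2-TZVP//B3LYP-D3(BJ)/def2-SVP in the gas phase, in free energy (low modes after Grimme, 1 M), above the separated molecules.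

From where should the count start? The complex is a zero of its own, and there the calculation places a barrier of 24.6 kcal/mol at ωB97M-V/def2-TZVP//B3LYP-D3(BJ)/def2-SVP in the gas phase, in electronic energy, above the complex of the two partners. The same zero in free energy carries a barrier of 29.9 kcal/mol at ωB97M-V/def2-TZVP//B3LYP-D3(BJ)/def2-SVP in the gas phase, in free energy (harmonic, 1 atm), above the complex of the two partners.

Where does the step lead? The path ends with a -27.8 kcal/mol reaction energy at ωB97M-V/def2-TZVP//B3LYP-D3(BJ)/def2-SVP in the gas phase, in electronic energy, between the minima at the two ends of the path. The geometry method offers a -27.2 kcal/mol reaction energy at B3LYP-D3(BJ)/def2-SVP in the gas phase, in electronic energy, between the minima at the two ends of the path. The step also has a -30.1 kcal/mol reaction energy at ωB97M-V/def2-TZVP//B3LYP-D3(BJ)/def2-SVP in the gas phase, in electronic energy, between the separate, relaxed molecules of the two sides. The blind forecast of -16.0 kcal/mol for the reaction energy in electronic energy between the separate, relaxed molecules of the two sides at ωB97M-V/def2-TZVP//B3LYP-D3(BJ)/def2-SVP in the gas phase came out 14.1 kcal/mol too high.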